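Study notes, starting from the groups at the reacting atoms as drawn: `[CH:1]#[N+:2][CH2-:8].c1ccc(CC[C:5]#[CH:9])cc1>>c1ccc(CC[C:5]2=[CH:9][CH:1]=[N:2][CH2:8]2)cc1`. As drawn, from left to right, this step is a 1,3-dipolar cycloaddition of a nitrile ylide to an alkyne. The ylide is a chain of three atoms, C1, N2 and C8. C1 bears one hydrogen and is triple-bonded to N2, which carries the formal plus charge. C8 is a methylene end and carries the formal minus charge. The ylide has no other substituent. In the alkyne, the terminal carbon C9 bears one hydrogen. The internal carbon C5 bears a chain of two methylene groups that ends in a phenyl group. Two bonds form: C1-C9 joins the ylide's hydrogen-bearing end to the terminal alkyne carbon, and C8-C5 joins its methylene end to the chain-bearing alkyne carbon. C9-C5, triple in the alkyne, is drawn double in the product. The ylide's carbon-nitrogen triple bond is drawn double there too. What is new in the product is a five-membered ring with no formal charges. In it, C1 and C9 each bear one hydrogen, C5 bears the chain, and C8 is a methylene between N2 and C5. Both barriers count from the separated molecules, at B3LYP-D3(BJ)/def2-SVP, with geometries and harmonic frequencies of that level, as ideal gases at 298.15 K and 1 atm each; in this class two molecules meet at the saddle point. To the electronic barrier are added the changes in zero-point energy and thermal enthalpy and the entropy term, which is minus the temperature times the change in entropy. A correction of +13.6 kcal/mol leads from this step's barrier of 5.9 kcal/mol in electronic energy to 19.5 kcal/mol in free energy. +12.8 kcal/mol is the entropy term by itself: where two molecules moved and turned freely, one unit does so at the saddle point, and the rest has become vibration. Counted over 167 of the class's steps, the correction has a median of +12.6 kcal/mol; the middle four fifths reach from +11.6 kcal/mol to +13.7 kcal/mol; the step told here lies inside that range. With only the electronic barrier of a further step in hand: add 12.6 kcal/mol, keep 1.1 kcal/mol as margin; at least four of five counted steps lay inside. Here: 5.9 kcal/mol plus 12.6 kcal/mol makes 18.5 kcal/mol, against 19.5 kcal/mol computed: 1.0 kcal/mol apart, inside the margin.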